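The forecaster could see the structures of this step and the bonds that change, and it could see no number of the calculation. The step as drawn is `C1(CC1)C([C@@H](c1c(cccc1)F)[N:2]1CC[C@H](SO)/C(=C\C(=O)O)C1)=O.C=C[CH2:4][Br:3]>>C=C[CH2:4][N@@+:2]1([C@@H](C(=O)C2CC2)c2ccccc2F)CC[C@H](SO)/C(=C\C(=O)O)C1.[Br-:3]`. In the reactants N2 is a ring nitrogen with three carbon neighbours, and C4 is the methylene carbon of the allyl bromide, bonded to Br3 and to the vinyl group. In the products N2 carries a formal positive charge and Br3 stands alone as bromide. The N2-C4 bond forms and the C4-Br3 bond breaks. In kind, the step is a displacement of halide from an alkyl halide by a tertiary amine.

The forecaster reasoned that two neutral partners would give an ion pair with only the molecule itself to stabilise the charge. It expected a fairly late, strongly polarised transition state with a clearly stretched carbon-bromine bond. The forecaster thought the vinyl group beside C4 should lower the barrier relative to a simple alkyl bromide. It expected bromide to be a good leaving group as well. The forecaster reasoned that the branched substituent on N2 should raise the barrier and keep the nitrogen somewhat farther from C4. The forecaster expected the ketone and the aryl groups to reduce the nucleophilicity of N2. It thought the carboxylic acid and the sulfenic acid hydroxyl might offset part of the charge penalty through contact with the bromide. The forecaster concluded that these effects would balance at one definite barrier height. It expected the carbon-bromine bond to lie beyond its normal length and the nitrogen-carbon bond to stay clearly longer than in the product.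

OrbMol v2 (a neural network potential) provided both energies and geometries. Gas-phase electronic energy is meant, counted from the two partners' complex, unless said otherwise. For the step as drawn, the calculation finds a barrier of 34.1 kcal/mol. The blind guess of 20.0 kcal/mol for the barrier lies 14.1 kcal/mol under the calculated value. The barrier rests on a single starting conformer.

GFN2-xTB provided the Wiberg bond orders and the charges. The computed saddle point has a C4-Br3 bond order of 0.42 at the transition state and an N2-C4 bond order of 0.36. The bond to bromine comes next: the reactant side has a C4-Br3 length of 1.96 Å at the path's reactant end, and the saddle point has a C4-Br3 distance of 2.67 Å at the saddle. The guess of 2.50 Å for C4-Br3 is 0.17 Å shorter than the calculated value. On the nitrogen side, the product has N2-C4 measuring 1.54 Å at the product end of the path, and the saddle point has an N2-C4 length of 1.99 Å at the transition state. The guess of 2.05 Å for N2-C4 is 0.06 Å longer than the calculated value. The potential stands in for ωB97M-V with def2-TZVPD.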